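How far does the barrier of this ring closure hang on a group that touches no reacting atom? Start with the fluoro member, drawn as `Cl[C:3]1=[CH:5][CH:4]=[CH:9]C1.FC[CH:2]=[O:1]>>FC[C@@H:2]1[C@@:3]2(Cl)C[C@H:9]([CH:4]=[CH:5]2)[O:1]1`: the diene `Cl[C:3]1=[CH:5][CH:4]=[CH:9]C1` meets the aldehyde `[O:1]=[CH:2]CF`, and C3-C2 and C9-O1 form in the same step. The oxazol-2-yl member takes the aldehyde `[O:1]=[CH:2]Cc1ncco1` in its place, and the diene stays as it was. In both aldehydes the varied group stands on the methylene carbon bonded to C2: next to an atom that gains a bond, and on no reacting atom itself.

What has to be known? Does the barrier move at all, and in which direction? Does the transition state differ at C2, at the new bonds, or at both? Does the end of the step differ?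

The barrier comes first. What follows is electronic energy at ωB97M-V/def2-TZVP on geometries from B3LYP-D3(BJ)/def2-SVP in the gas phase, with each barrier counted from the separated molecules, wherever nothing else is named. In the calculation, from the fluoro member to the oxazol-2-yl member the barrier in electronic energy above the separated molecules at ωB97M-V/def2-TZVP//B3LYP-D3(BJ)/def2-SVP in the gas phase goes down by 1.6 kcal/mol, from 17.9 kcal/mol to 16.3 kcal/mol.

One number for each member tells nothing yet about the structures at the saddle point, and these need their own measures. The bond orders are of Wiberg's kind, in the IAO basis and the charges are IAO charges, at B3LYP-D3(BJ)/def2-SVP. The group stands beside C2, and the atom to examine is C2 itself. As computed, the charge on C2 at the transition state of the oxazol-2-yl member, 0.16 e, is more positive than that at the transition state of the fluoro member, 0.13 e.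

Does anything at the bonds go with that? Two new bonds have to be checked, C3-C2 at the carbon in question and then C9-O1 at the other end of the aldehyde, along with the charges at the atoms they join. Here the answer comes as one finding: the two members are about the same in the share of its change in bond order that C3-C2 has made, the share of its change in bond order that C9-O1 has made, the charge on C3, the charge on C9 and the charge on O1, all at the transition state. And the position of the saddle point on the path? Here, the transition state is central in both members.

Where does the step end? For the product side, the reaction energy in electronic energy between the separate, relaxed molecules of the two sides at ωB97M-V/def2-TZVP//B3LYP-D3(BJ)/def2-SVP in the gas phase for the fluoro member, -14.0 kcal/mol, and that for the oxazol-2-yl member, -15.0 kcal/mol, are about the same.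

One check remains: does the barrier gap depend on the method? The method that produced the geometries gives its own pair of barriers, and for these the barrier in electronic energy above the separated molecules at B3LYP-D3(BJ)/def2-SVP in the gas phase for the fluoro member, 13.8 kcal/mol, is higher than that for the oxazol-2-yl member, 12.0 kcal/mol.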